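What stands on the reacting atoms? In the azide `C[Si](C)(C)[N:6]=[N+:3]=[N-:5]` the nitrogen N6 carries a trimethylsilyl group, N3 is the middle nitrogen, and N5 is the free end of the chain. In the alkene `C[C:2](C)=[CH2:8]` the carbon C2 bears two methyl groups, and C8 is a plain methylene end.

Which bonds must change to reach `C[Si](C)(C)[N:6]1[N:3]=[N:5][CH2:8][C:2]1(C)C`? N6-C2 forms and N5-C8 forms. The drawn product is a ring of five atoms in which the silylated nitrogen stands next to the carbon with the two methyl groups. C2-C8 drops to a single bond, and so does N6-N3.

How high should the climb be? The forecaster reasoned that the two methyl groups do little to prepare the alkene for an azide. It thought that a silyl group on the azide would give a mediocre pairing of frontier orbitals. The forecaster expected the neighbouring silyl and methyl groups to push the barrier up, and it expected dispersion to pull it back a little.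

How far should the energy fall on the product side? The forecaster argued that two pi bonds would be exchanged for two sigma bonds. It expected the gain to be tempered by the stabilisation that the azide gives up and by the packed ring.

To quote any energy, a convention is needed: the level is ωB97M-V/def2-TZVP//B3LYP-D3(BJ)/def2-SVP in the gas phase and the energies are given in electronic energy, unless something else is named; a barrier is counted from the separated molecules.

For this saddle point, whose reacting atoms form a ring of five atoms, the calculation finds a barrier of 24.1 kcal/mol in electronic energy above the separated molecules at ωB97M-V/def2-TZVP//B3LYP-D3(BJ)/def2-SVP in the gas phase. The blind forecast of 25.0 kcal/mol for the barrier in electronic energy above the separated molecules at ωB97M-V/def2-TZVP//B3LYP-D3(BJ)/def2-SVP in the gas phase came out 0.9 kcal/mol too high, which counts as a hit.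

Across the whole step the computed result is a reaction energy of -23.3 kcal/mol in electronic energy between the separate, relaxed molecules of the two sides at ωB97M-V/def2-TZVP//B3LYP-D3(BJ)/def2-SVP in the gas phase. On that quantity, the blind forecast of -20.0 kcal/mol for the reaction energy in electronic energy between the separate, relaxed molecules of the two sides at ωB97M-V/def2-TZVP//B3LYP-D3(BJ)/def2-SVP in the gas phase came out 3.3 kcal/mol too high.

What do other levels make of the same saddle point? Side by side, on the geometries optimised at B3LYP-D3(BJ)/def2-SVP, the saddle point's and those of the minima on both sides, the barrier in electronic energy above the separated molecules in the gas phase comes to 18.0 kcal/mol at B3LYP-D3(BJ)/def2-SVP, 18.1 kcal/mol at PBE0-D3(BJ)/def2-SVP, 21.6 kcal/mol at PBE0-D3(BJ)/def2-TZVP, 21.9 kcal/mol at ωB97X-D/def2-SVP and 24.1 kcal/mol at ωB97M-V/def2-TZVP.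

Each shift can be counted against the level of the geometry. Going from B3LYP-D3(BJ)/def2-SVP to PBE0-D3(BJ)/def2-SVP//B3LYP-D3(BJ)/def2-SVP, in electronic energy in the gas phase, moves the barrier, counted from the separated molecules, by 0.2 kcal/mol, which counts as about the same. Going from B3LYP-D3(BJ)/def2-SVP to PBE0-D3(BJ)/def2-TZVP//B3LYP-D3(BJ)/def2-SVP, in electronic energy in the gas phase, raises the barrier, counted from the separated molecules, by 3.6 kcal/mol. Going from B3LYP-D3(BJ)/def2-SVP to ωB97X-D/def2-SVP//B3LYP-D3(BJ)/def2-SVP, in electronic energy in the gas phase, raises the barrier, counted from the separated molecules, by 3.9 kcal/mol.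

What does a surrounding medium do? Going from the gas phase to a conductor-like polarizable continuum model of toluene at B3LYP-D3(BJ)/def2-SVP, in electronic energy, moves the barrier, counted from the separated molecules, by 0.7 kcal/mol, which counts as about the same. Going from the gas phase to a conductor-like polarizable continuum model of acetonitrile at B3LYP-D3(BJ)/def2-SVP, in electronic energy, raises the barrier, counted from the separated molecules, by 1.1 kcal/mol.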